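`CCC(=O)[C:1]1=[CH:9][CH:4]=[CH:7][C@@H:3]1[SiH3:6]`

Which of the two ring neighbours of C3 receives the silyl group when it shifts around the ring of `CCC(=O)[C:1]1=[CH:9][CH:4]=[CH:7][C@@H:3]1[SiH3:6]`, and how high is the barrier to each?

As drawn, the five-membered ring holds two double bonds, C1-C9 and C4-C7. C3 is the one ring carbon with four single bonds, and it bears the silyl group and a hydrogen. Its two ring neighbours differ. C1 bears the propanoyl group, whose ketone sits directly on a ring double bond, and C7 bears a hydrogen.

Path 1 is drawn as `CCC(=O)[C:1]1=[CH:9][CH:4]=[CH:7][C@@H:3]1[SiH3:6]>>CCC(=O)[C:1]1=[CH:3][C@@H:7]([SiH3:6])[CH:4]=[CH:9]1`. Here Si6-C7 forms and Si6-C3 breaks, and the silyl group arrives at the neighbour with no substituent. In the ring, C3-C1 and C4-C9 each rise to a double bond, while C9-C1 and C7-C4 each drop to a single bond. The propanoyl group stays on a ring double bond.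

Path 2 is drawn as `CCC(=O)[C:1]1=[CH:9][CH:4]=[CH:7][C@H:3]1[SiH3:6]>>CCC(=O)[C@:1]1([SiH3:6])[CH:9]=[CH:4][CH:7]=[CH:3]1`. This drawing starts from the mirror image of the reactant drawn for path 1, but either enantiomer can take either path. Here Si6-C1 forms and Si6-C3 breaks, and the silyl group arrives at the carbon that carries the propanoyl group. In the ring, C3-C7 and C4-C9 each rise to a double bond, while C1-C9 and C4-C7 each drop to a single bond. C1 ends with four single bonds, and the ketone no longer sits on a ring double bond.

The forecaster reasoned that the acyl branch at C1 would penalise the forming bond in path 2. It reasoned as well that the conjugation of the ketone with the ring would fade as C1 moved toward a tetrahedral carbon. The forecaster expected that path 1 would have the lower barrier.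

Unless something else is named, an energy here is an electronic energy at ωB97M-V/def2-TZVP on geometries from B3LYP-D3(BJ)/def2-SVP in the gas phase, and a barrier is counted from the reactant at its lowest located minimum. On the two barriers, the blind forecast that path 1 would have the lower barrier does not hold: the barrier in electronic energy above the reactant at its lowest located minimum at ωB97M-V/def2-TZVP//B3LYP-D3(BJ)/def2-SVP in the gas phase on path 1, 13.8 kcal/mol, and that on path 2, 14.0 kcal/mol, are about the same.

Next come the two transition states. Bond orders are Wiberg bond orders in the IAO basis, at B3LYP-D3(BJ)/def2-SVP. Taking path 1, Si6-C7 at the transition state of path 1, 2.15 Å, and Si6-C3, 2.18 Å, are about the same. Turning to path 2, Si6-C1 at the transition state of path 2, 2.15 Å, is shorter than Si6-C3, 2.19 Å, and Si6-C3 and Si6-C1 are about equally far along at the transition state of path 2. On the position of the saddle point, the transition state is central in both paths. Setting the two structures side by side, the two paths are about the same in the Si6-C3 distance, the mean share of their change in bond order that the two forming and breaking bonds have made and the synchronicity, all at the transition state.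

The question of height can now be answered. With the two barriers set against each other, the barrier in electronic energy above the reactant at its lowest located minimum at ωB97M-V/def2-TZVP//B3LYP-D3(BJ)/def2-SVP in the gas phase of path 2 and that of path 1 lie 0.2 kcal/mol apart, which counts as about the same. Path 1 and path 2 lie too close to name a winner.

The two products differ in where the ketone sits, and for them the reaction energy in electronic energy between the separate, relaxed molecules of the two sides at ωB97M-V/def2-TZVP//B3LYP-D3(BJ)/def2-SVP in the gas phase on path 2, 4.4 kcal/mol, is higher than that on path 1, 2.5 kcal/mol. A second view of the barriers comes from the level of the geometries, where the barrier in electronic energy above the reactant at its lowest located minimum at B3LYP-D3(BJ)/def2-SVP in the gas phase on path 1, 16.3 kcal/mol, and that on path 2, 16.8 kcal/mol, are about the same.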